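Which groups sit on the atoms that react? Start from the drawing: `N#CC[N:2]=[N+:8]=[N-:9].C[C:6](C1CCCC1)=[CH2:1]>>C[C@:6]1(C2CCCC2)[N:9]=[N:8][N:2](CC#N)[CH2:1]1`. N2 carries a cyanomethyl group, and N9 is the bare end of the azide. On the alkene, C1 is a methylene end, and C6 bears a methyl group and a cyclopentyl ring. Two bonds form, N2-C1 and N9-C6, and C1-C6 and N2-N8 each drop to a single bond. The product holds a ring of five atoms.

The step drawn here, read from left to right, is a 1,3-dipolar cycloaddition of an azide to an alkene.

What should these groups do to the energy? The forecaster reasoned that the cyanomethyl group would weaken the azide's nucleophilic character toward the alkene. The forecaster thought the methyl and cyclopentyl groups would donate only weakly, and it reasoned that no strong polarization would ease the step. The forecaster argued that the approach of N9 to the substituted C6 would cost extra. The forecaster reasoned that trading two pi bonds for two sigma bonds would release energy, and it thought that the new quaternary C6 would give some of that back.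

How high is the barrier, and what exactly does that question ask? The terms of the count have to be fixed beforehand: unless something else is named, barriers are counted from the separated molecules and given in electronic energy, in the gas phase, at ωB97M-V/def2-TZVP//B3LYP-D3(BJ)/def2-SVP. On those terms the calculation finds a barrier that comes to 18.6 kcal/mol above the separated molecules, in electronic energy at ωB97M-V/def2-TZVP//B3LYP-D3(BJ)/def2-SVP in the gas phase. The blind forecast of 24.0 kcal/mol for the barrier in electronic energy above the separated molecules at ωB97M-V/def2-TZVP//B3LYP-D3(BJ)/def2-SVP in the gas phase was 5.4 kcal/mol too high.

Is the separated pair the right place to start counting? A second zero is the complex of the two partners. That starting point yields a barrier that comes to 23.5 kcal/mol above the complex of the two partners, in electronic energy at ωB97M-V/def2-TZVP//B3LYP-D3(BJ)/def2-SVP in the gas phase.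

What happens when the method changes and the structures stay? On the geometries optimised at B3LYP-D3(BJ)/def2-SVP, the saddle point's and those of the minima on both sides, the barrier in electronic energy above the separated molecules in the gas phase comes to 12.2 kcal/mol at B3LYP-D3(BJ)/def2-SVP, 17.6 kcal/mol at M06-2X/6-311+G(d,p), 15.9 kcal/mol at PBE0-D3(BJ)/def2-TZVP, 20.8 kcal/mol at ωB97X-D/def2-TZVP and 18.6 kcal/mol at ωB97M-V/def2-TZVP. How far does each step away from the level of the geometries go? In electronic energy in the gas phase, the change from B3LYP-D3(BJ)/def2-SVP to M06-2X/6-311+G(d,p)//B3LYP-D3(BJ)/def2-SVP raises the barrier, counted from the separated molecules, by 5.4 kcal/mol. Likewise, in electronic energy in the gas phase, the change from B3LYP-D3(BJ)/def2-SVP to PBE0-D3(BJ)/def2-TZVP//B3LYP-D3(BJ)/def2-SVP raises the barrier, counted from the separated molecules, by 3.7 kcal/mol. For the third comparison, in electronic energy in the gas phase, the change from B3LYP-D3(BJ)/def2-SVP to ωB97X-D/def2-TZVP//B3LYP-D3(BJ)/def2-SVP raises the barrier, counted from the separated molecules, by 8.6 kcal/mol.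

And what does a surrounding medium do? Going from the gas phase to a conductor-like polarizable continuum model of acetonitrile at B3LYP-D3(BJ)/def2-SVP, in electronic energy, raises the barrier, counted from the separated molecules, by 1.7 kcal/mol. With the second model, going from the gas phase to the SMD (solvation model based on density) continuum model of acetonitrile at B3LYP-D3(BJ)/def2-SVP, in electronic energy, moves the barrier, counted from the separated molecules, by 0.3 kcal/mol: the two values count as about the same. Turning to toluene, going from the gas phase to a conductor-like polarizable continuum model of toluene at B3LYP-D3(BJ)/def2-SVP, in electronic energy, moves the barrier, counted from the separated molecules, by 1.0 kcal/mol: the two values count as about the same. Its second model follows suit in form: going from the gas phase to the SMD (solvation model based on density) continuum model of toluene at B3LYP-D3(BJ)/def2-SVP, in electronic energy, moves the barrier, counted from the separated molecules, by 0.4 kcal/mol: the two values count as about the same.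

Where does the step lead? The path ends with a reaction energy of -31.1 kcal/mol between the minima at the two ends of the path, in electronic energy at ωB97M-V/def2-TZVP//B3LYP-D3(BJ)/def2-SVP in the gas phase. The same path carries a reaction energy of -25.8 kcal/mol between the minima at the two ends of the path, in electronic energy at B3LYP-D3(BJ)/def2-SVP in the gas phase. The step has a reaction energy of -36.5 kcal/mol between the separate, relaxed molecules of the two sides, in electronic energy at ωB97M-V/def2-TZVP//B3LYP-D3(BJ)/def2-SVP in the gas phase. The blind forecast of -20.0 kcal/mol for the reaction energy in electronic energy between the separate, relaxed molecules of the two sides at ωB97M-V/def2-TZVP//B3LYP-D3(BJ)/def2-SVP in the gas phase was 16.5 kcal/mol too high.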